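`n1(c2c(n[c:5]([n:4]c2Nc2c(ccc(c2)C(C)(C)C)C)[N:1]2[CH2:3][CH2:7][CH:8]([CH2:2][CH2:6]2)[CH2:9]c2ccncc2)nc1)C`

The part that moves is the saturated six-membered ring that holds N1 and C8 in this molecule. `n1(c2c(n[c:5]([n:4]c2Nc2c(ccc(c2)C(C)(C)C)C)[N:1]2[CH2:3][CH2:7][CH:8]([CH2:2][CH2:6]2)[CH2:9]c2ccncc2)nc1)C` Read round the ring, the atoms run C3-C7-C8-C2-C6-N1, and the bond N1-C3 completes it. The step is a piperidine ring moving out of its chair. Outside the ring, N1 is bonded to C5 of a purine that carries a methyl group on one nitrogen, and C8 is bonded to C9, the methylene leading to a pyridine ring. An amino bridge on the purine leads to a benzene ring bearing a methyl group and a tert-butyl group. A neural network potential named OrbMol v2 provided coordinates and energies.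

The forecaster, given only the drawing and the motion, began with N1, which it took for no ordinary amine nitrogen: it judged that N1 donated its lone pair into the electron-poor fused ring at C5 and lay nearly flat. A flattened ring atom had less torsional strain to pass through, so it placed the top somewhat lower than in a plain saturated ring of this size and shaved its carbocycle figure accordingly. It then noted that the start was not the best chair, with the group on C8 axial and in gauche contact with axial hydrogens, which lifted the starting energy. As the ring twisted, it reasoned, those contacts eased, and this relief brought both the top and the end point down relative to the start. It treated the aryl-amino and methylated purine parts as remote spectators, allowed a slight cost for holding conjugation at N1 during the twist, and doubted that contact between the pyridine ring and the purine face mattered. It therefore settled on a moderate barrier and a twist-boat lying above the start by less than the customary gap.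

C9 on C8 is axial in the starting chair. The path starts from this chair, which need not be the lower one. A chair lies at the start and a twist-boat at the end. The ring's puckering amplitude is 0.54 Å in the chair, 0.62 Å at the top and 0.76 Å in the twist-boat. The total of the bond angles around N1 moves from about 355° through 359° at the top to about 355°. The tilt about C5-N1, counted from flat, is about 5° at the top. The scale is gas-phase electronic energy, from the first minimum, unless said otherwise. The calculated step has a barrier of 5.3 kcal/mol in electronic energy. The path started from a single starting conformer. For the barrier in electronic energy the guess stood at 9.3 kcal/mol, 4.0 kcal/mol too high. The potential mimics ωB97M-V/def2-TZVPD. The same step carries a free energy barrier of 5.4 kcal/mol at 298 K (low modes after Grimme). The step ends 1.5 kcal/mol above its start in electronic energy. The guess for end minus start in electronic energy, 3.9 kcal/mol, was 2.4 kcal/mol too high. The free energy of the step at 298 K comes to 2.3 kcal/mol. The twist-boat faces a return barrier of 3.8 kcal/mol in electronic energy. This is the first leg of a ring inversion; the way on to the other chair was not computed.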